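Start with what is attached at the reacting atoms in `[CH3:4][OH:8].COC[C:7](c1cccc(C(F)(F)F)c1)=[O:2]>>[CH2:4]=[O:8].COC[C@@H:7](c1cccc(C(F)(F)F)c1)[OH:2]`: C4 carries three hydrogens and the hydroxyl oxygen O8, while the carbonyl carbon C7 carries O2, a methoxymethyl group and a benzene ring. The step drawn here, read from left to right, is an uncatalysed transfer of two hydrogens from an alcohol to a carbonyl group. The alcohol is methanol, with H8 on O8 and H4 as one of the hydrogens on C4. The carbonyl partner is a ketone. Its ring is joined directly to C7 and has a trifluoromethyl group meta to that point of attachment. On the other side of C7, a methylene carbon links it to the ether oxygen, which ends in a methyl group. Two molecules stand on each side of the arrow, and no metal, acid or base is drawn. The hydrogen on carbon goes to carbon: H4 passes from C4 to C7, as H4-C4 breaks and H4-C7 forms. The hydrogen on oxygen goes to oxygen: H8 passes from O8 to O2, as O8-H8 breaks and H8-O2 forms. The C4-O8 bond rises to a double bond, and C4 is left with two hydrogens, giving formaldehyde, `C=O`. The C7-O2 bond drops to a single bond, and O2 becomes a hydroxyl oxygen. C7 now has four different groups on it, and the alcohol `COC[C@H](O)c1cccc(C(F)(F)F)c1` is drawn as one enantiomer. Every structure stays as optimised in the gas phase; a solvent model changes the energy alone; a barrier is counted from the separated molecules; the barriers told here are electronic energies, all at B3LYP-D3(BJ)/def2-SVP. This step's barrier is 22.0 kcal/mol in the gas phase and 23.6 kcal/mol in a conductor-like polarizable continuum model of toluene; that makes a shift of +1.6 kcal/mol. Looking at all 249 counted steps of this class, the shift of the barrier has +1.4 kcal/mol as its median and +1.0 kcal/mol to +1.7 kcal/mol as the span of eight in ten; this step is one of the counted; it lies within that span. With a further step of the class in view, the barrier in the conductor-like model of toluene is estimated as the one in the gas phase plus 1.4 kcal/mol; the margin on that is 0.4 kcal/mol, the farthest that the span runs from its median; the margin speaks of the shift alone and leaves open whether the continuum model is right. Carried out on this step, the rule gives 22.0 kcal/mol plus 1.4 kcal/mol, that is 23.4 kcal/mol; the barrier computed in the conductor-like model of toluene is 23.6 kcal/mol, so that 0.2 kcal/mol lies between the two, inside the margin; had nothing been added, 1.6 kcal/mol would lie between the two. With the geometries unchanged, a better level, ωB97M-V/def2-TZVP, gives this step a gas-phase barrier of 30.7 kcal/mol.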